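Student: If I swap the isopropenyl group next to the reacting carbon for an ethyl group, what happens to the barrier of this double hydrogen transfer, and what does the transition state look like in each case?

Tutor: Begin with the one thing that is changed. In the isopropenyl member the amine is `C=C(C)[CH:4](C)[NH2:6]`, and in the ethyl member it is `CC[CH:4](C)[NH2:6]`. The varied group is bonded directly to C4, an atom that gives up a bond in the step. The other partner, `N=[C:3]=[NH:8]`, is identical in the two reactions.

Now read what has to happen. C4 hands H4 to C3, and N6 hands H6 to N8. That means C3-H4 forms, N8-H6 forms, C4-H4 breaks and N6-H6 breaks. The reacting atoms form a ring of six atoms at the transition state. The amine ends as the imine `[H]/N=C(\C)C(=C)C` or `[H]/N=C(\C)CC`, and the other product is `[H]/N=C\N`.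

Three questions are open. How high is each barrier? How far has each of the four bonds come at the saddle point? Where does the step end in energy?

A word on conventions comes before any energy: what follows is electronic energy at ωB97M-V/def2-TZVP on geometries from B3LYP-D3(BJ)/def2-SVP in the gas phase wherever nothing else is named, with each barrier counted from the complex of the two partners. On the barrier, going from the isopropenyl member to the ethyl member lowers the barrier in electronic energy above the complex of the two partners at ωB97M-V/def2-TZVP//B3LYP-D3(BJ)/def2-SVP in the gas phase by 2.5 kcal/mol, from 47.1 kcal/mol to 44.6 kcal/mol.

Next, the bonds, and here the bond orders are of Wiberg's kind, in the IAO basis, at B3LYP-D3(BJ)/def2-SVP. The group stands on C4. The bond to ask about at once is C4-H4, set against the other bond that breaks. In the computed structure, C4-H4 is further along than N6-H6 at the transition state of the isopropenyl member, and at the transition state of the ethyl member, C4-H4 is further along than N6-H6. How does the hydrogen leaving C4 compare with its arrival at C3? The optimised saddle points answer that at the transition state of the isopropenyl member, C4-H4 and C3-H4 are about equally far along, and C4-H4 and C3-H4 are about equally far along at the transition state of the ethyl member.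

Setting the two saddle points side by side, the two members are about the same in the C3-H4 distance, the N8-H6 distance, the C4-H4 distance, the N6-H6 distance, the share of its change in bond order that C3-H4 has made, the share of its change in bond order that N8-H6 has made, the share of its change in bond order that C4-H4 has made and the share of its change in bond order that N6-H6 has made, all at the transition state. As for the place along the path, the transition state is central in both members.

That leaves the end of the step. The isopropenyl member shows a reaction energy of -3.9 kcal/mol in electronic energy between the minima at the two ends of the path at ωB97M-V/def2-TZVP//B3LYP-D3(BJ)/def2-SVP in the gas phase for the isopropenyl member. The ethyl member shows a reaction energy of -6.1 kcal/mol in electronic energy between the minima at the two ends of the path at ωB97M-V/def2-TZVP//B3LYP-D3(BJ)/def2-SVP in the gas phase for the ethyl member. Set side by side, the reaction energy in electronic energy between the minima at the two ends of the path at ωB97M-V/def2-TZVP//B3LYP-D3(BJ)/def2-SVP in the gas phase for the ethyl member, -6.1 kcal/mol, is lower than that for the isopropenyl member, -3.9 kcal/mol.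

What do the barriers look like when the energy is taken where the geometries were optimised? The isopropenyl member has a 38.8 kcal/mol barrier in electronic energy above the complex of the two partners at B3LYP-D3(BJ)/def2-SVP in the gas phase for the isopropenyl member. The ethyl member has a 36.8 kcal/mol barrier in electronic energy above the complex of the two partners at B3LYP-D3(BJ)/def2-SVP in the gas phase for the ethyl member.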